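The reaction `COC(OC)[C:6](/[CH:8]=[N:9]/C)=[CH:2]/[O:3][C:5](C)=O>>COC(OC)/[C:6](=[CH:8]/[N:9](C)[C:5](C)=O)[CH:2]=[O:3]` makes one bond and breaks one: N9-C5 forms and O3-C5 breaks, carrying the acetyl group, attached through its carbonyl carbon C5, from oxygen O3 to nitrogen N9. The reactant is an open chain with no ring in it. O3 stands on C2, a carbon that bears one hydrogen and is double-bonded to C6; C6 is joined through a single bond to C8, which bears one hydrogen and is double-bonded to N9, and N9 carries a methyl group. An acetate oxygen at one end and an imine nitrogen at the other are linked through the three carbons C2, C6 and C8. C5 bears a methyl group and a carbonyl oxygen. The one group other than hydrogen on these chain carbons is the dimethoxymethyl group on C6, next to both C2 and C8. In the same step, the double bonds shift along the chain: C2-O3 rises to a double bond, C6-C2 drops to a single bond, C8-C6 rises to a double bond and N9-C8 drops to a single bond. The product has an aldehyde at C2 and an amide at N9, whose nitrogen now bears methyl, acetyl and the alkene carbon C8.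

We have computed 36 reactions of this reaction's class ourselves and counted them into a card (a summary in numbers, counted over reactions of one class); as drawn, each of them is a 1,5-shift of an acyl group from oxygen to nitrogen; all of them start from a 3-(methylimino)prop-1-enyl carboxylate, carbonate, carbamate or thiocarbonate, a 3-(methylimino)prop-1-enyl acetate with a group at position 2, a 3-iminoprop-1-enyl acetate with a carbon group other than methyl on nitrogen, or a 3-(methylimino)prop-1-enyl carboxylate with methyl at position 1 (the carbon that bears oxygen) and a carbon group at position 3 (the imine carbon). At ωB97M-V/def2-TZVP//B3LYP-D3(BJ)/def2-SVP in the gas phase, all energies are electronic; a barrier counts from the minimum at the reactant end of the path. The card's barriers: median 10.2 kcal/mol; eight in ten from 7.3 kcal/mol to 15.5 kcal/mol. On its own members, one left out at a time, the card's estimate errs by 2.1 kcal/mol on the mean and stays within two kcal/mol for 58% of them. For this reaction, left out of the count, the card says 10.3 kcal/mol. Computed for this reaction itself, the barrier is 9.0 kcal/mol. This reaction's barrier falls inside the span of eight of ten of the card's barriers. 1.3 kcal/mol too high: so the estimate came out, a miss smaller than the card's mean error of 2.1 kcal/mol. At the saddle point, for N9-C5 eight of ten of the card's reactions have 1.83 Å to 1.88 Å, the card estimates 1.84 Å, and the calculation gives 1.87 Å; for O3-C5 eight of ten of the card's reactions have 1.50 Å to 1.60 Å, the card estimates 1.55 Å, and the calculation gives 1.54 Å.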